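Reading the drawing first: `CN(C)[C@@H]1[C@@H](C#N)[C@H:2]2[C:5](=O)[O:7][C@@H:1]1[CH:8]=[CH:9]2>>O=[C:5]=[O:7].CN(C)[C@@H]1[C@@H](C#N)[CH:2]=[CH:9][CH:8]=[CH:1]1`. A cyano group sits on the ring carbon next to C2 and a dimethylamino group on the ring carbon next to C1, and those two substituted carbons are bonded to each other. C1 and C2 each carry one hydrogen. The reactant is a single molecule, a cyclic ester. C2 is bonded to the carbonyl carbon C5, C5 to the ring oxygen O7, and O7 to C1: an ester link between C1 and C2. A second link between those same two atoms runs through C8 and C9, two carbons joined by a double bond. The pair of substituted carbons makes the third link. In this step C2-C5 breaks and C1-O7 breaks, and C5 and O7 come away with the carbonyl oxygen as carbon dioxide, in which O7-C5 rises to a double bond. The other product is a carbon ring of six atoms with two double bonds. Those are what is new in it: C2-C9 rises to a double bond, C8-C1 rises to a double bond, and C9-C8 drops to a single bond.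

34 reactions that we have computed ourselves make up a card (a summary in numbers, counted over reactions of one class) of this reaction's class: each is, as drawn, a retro-Diels-Alder loss of carbon dioxide from the bicyclic adduct of a 2-pyrone and an alkene; all of them start from the adduct of 2-pyrone and an (E)-1,2-disubstituted alkene. The level is ωB97M-V/def2-TZVP//B3LYP-D3(BJ)/def2-SVP in the gas phase, the energies are electronic, and a barrier counts from the minimum at the reactant end of the path. Half of the card's barriers lie under 39.5 kcal/mol, half over it; the middle eight tenths reach from 38.1 kcal/mol to 40.4 kcal/mol. The card checks itself: one member is left out and estimated by the median of the rest, and so each in turn; the mean miss is 0.8 kcal/mol, and for 94% of the members the estimate comes within two kcal/mol. The estimate for this reaction is 39.5 kcal/mol: the median of the members beside it. For this reaction the calculation gives a barrier of 38.9 kcal/mol. The range of eight in ten of the card's barriers has this one inside it. By 0.6 kcal/mol the estimate is too high: a miss smaller than the card's mean error, 0.8 kcal/mol. At the saddle point, C2-C5: between 1.77 Å and 1.81 Å in eight of ten of the card's reactions, 1.78 Å by the card's estimate, 1.79 Å in the calculation; C1-O7: between 2.15 Å and 2.21 Å in eight of ten of the card's reactions, 2.18 Å by the card's estimate, 2.18 Å in the calculation.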